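Let us start with what the drawing shows. In `CCO[C:9]([CH2:3][CH2:7][CH:2]=[CH2:8])=[CH2:1]` the ethoxy group sits on C9, and C9 carries a terminal methylene, C1, on one side and the methylene C3 on the other. C3 is joined to C7, C7 to C2, and C2 bears the other terminal methylene, C8. We have six carbons in a row with a double bond at each end.

Now we move the bonds. C8-C1 forms and C7-C3 breaks. C9-C1 drops to a single bond while C3-C9 rises to a double bond. C8-C2 drops to a single bond while C2-C7 rises to a double bond. At the transition state the reacting atoms form a ring of six atoms, in the chair shape. We write the product as `CCO[C:9](=[CH2:3])[CH2:1][CH2:8][CH:2]=[CH2:7]` and see that the ethoxy group still sits on C9, again between a methylene and a double bond.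

What would one say before any number? The forecaster reasoned that the product is the same enol ether with its atoms permuted, so that the reaction energy should be essentially nil. For the height of the saddle point, the forecaster argued from the unsubstituted diene in its chair arrangement. It reasoned that donation from the oxygen on C9 would stabilise the delocalised transition state more than the starting enol ether, so the barrier was expected to lie below that of the parent.

Here we need a convention: the level is ωB97M-V/def2-TZVP//B3LYP-D3(BJ)/def2-SVP in the gas phase and the energies are given in electronic energy, unless something else is named; a barrier is counted from the reactant at its lowest located minimum. For the balance of the two sides, the blind forecast of 0.0 kcal/mol for the reaction energy in electronic energy between the separate, relaxed molecules of the two sides at ωB97M-V/def2-TZVP//B3LYP-D3(BJ)/def2-SVP in the gas phase lies 0.1 kcal/mol over the calculated value and counts as a hit. The climb to the chair saddle point comes out as a barrier in electronic energy above the reactant at its lowest located minimum at ωB97M-V/def2-TZVP//B3LYP-D3(BJ)/def2-SVP in the gas phase that comes to 41.0 kcal/mol. The blind forecast of 31.0 kcal/mol for the barrier in electronic energy above the reactant at its lowest located minimum at ωB97M-V/def2-TZVP//B3LYP-D3(BJ)/def2-SVP in the gas phase lies 10.0 kcal/mol under the calculated value.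

That is one way of quoting this saddle point, and we can walk through the kinds of energy. With the vibrational ground level included, going from electronic energy to electronic energy with zero-point energy at B3LYP-D3(BJ)/def2-SVP in the gas phase lowers the barrier, counted from the reactant at its lowest located minimum, by 1.1 kcal/mol. One step on, going from electronic energy to enthalpy at B3LYP-D3(BJ)/def2-SVP in the gas phase lowers the barrier, counted from the reactant at its lowest located minimum, by 1.7 kcal/mol. The free energy of activation is the difference in free energy between the transition state and the starting point of the count, thermal and entropic terms included. In the harmonic treatment, going from electronic energy to free energy (harmonic, 1 atm) at B3LYP-D3(BJ)/def2-SVP in the gas phase moves the barrier, counted from the reactant at its lowest located minimum, by 0.5 kcal/mol, which counts as about the same. Treating the soft vibrations differently, we get a barrier in free energy (low modes after Grimme, 1 atm) above the reactant at its lowest located minimum at ωB97M-V/def2-TZVP//B3LYP-D3(BJ)/def2-SVP in the gas phase that comes to 40.9 kcal/mol. For the other standard state we find a barrier in free energy (low modes after Grimme, 1 M) above the reactant at its lowest located minimum at ωB97M-V/def2-TZVP//B3LYP-D3(BJ)/def2-SVP in the gas phase that comes to 40.9 kcal/mol.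

The remaining question is where we start counting. Following the path back from the saddle point to its own reactant end, we obtain a barrier in electronic energy above the minimum at the reactant end of the path at ωB97M-V/def2-TZVP//B3LYP-D3(BJ)/def2-SVP in the gas phase that comes to 36.1 kcal/mol.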